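Which bonds are made and broken in `CCc1cn[c:3]([N:7]=[N+:6]=[N-:8])[n:9]c1>>CCc1cn[c:3]2[n:7][n:6][n:8][n:9]2c1`, and what barrier does the calculation give for this step? As drawn, from left to right, this step is an azide-tetrazole ring closure. The one bond to make is N9-N8, and as drawn no bond breaks. The reactant has a six-membered pyrimidine ring with two ring nitrogens, and an ethyl group stands on the ring carbon opposite C3. C3 lies between two ring nitrogens, one of them N9, and bears the azide group through N7. The azide chain runs from N7 through N6 to N8, with a formal positive charge on the central N6 and a formal negative charge on the terminal N8. N9 is bonded to C3 and to a ring carbon that carries one hydrogen. N8 is bonded to N6 alone. In the product, N8 bears the new bond to N9, and a five-membered ring of C3, N7, N6, N8 and N9 shares C3 and N9 with the six-membered ring. N9 now has three bonds, all within the rings, and the formal charges are gone. C3-N7 gains double-bond character. Geometries from B3LYP-D3(BJ)/def2-SVP; on them electronic energies in the gas phase, barriers from the reactant at its lowest located minimum. From M06-2X/def2-TZVP to ωB97M-V/def2-TZVP this step's barrier goes from 27.4 kcal/mol to 23.8 kcal/mol: by -3.6 kcal/mol. In its class 430 steps are computed alike, median move -3.4 kcal/mol; the middle eight tenths reach from -3.6 kcal/mol to -2.9 kcal/mol: this step lies at the lower edge of that span. On a next step computed alike the M06-2X/def2-TZVP barrier and the class's median together estimate the barrier that ωB97M-V/def2-TZVP would give, allowance 0.5 kcal/mol: in the class itself that held for eight of ten or more of the steps. Taken as it is, this step's barrier at M06-2X/def2-TZVP misses the one at ωB97M-V/def2-TZVP by 3.6 kcal/mol; the median puts the sum at 24.0 kcal/mol, a distance of 0.2 kcal/mol: within the allowance. The 430 steps counted include this step.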